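The bonds to be made in `Brc1ccc(-[c:11]2[n:7][n:9][cH:6][n:3][n:4]2)cc1.C[C:1]#[CH:5]>>C[C:1]1=[CH:5][C@:11]2(c3ccc(Br)cc3)[N:7]=[N:9][C@H:6]1[N:3]=[N:4]2` are C11-C5 and C6-C1, and every atom of both reactants stands in the product. As drawn, from left to right, this step is a Diels-Alder reaction of an azine with an alkyne.

What are the two molecules? The azine is a six-membered ring of two carbon and four nitrogen atoms, running C11, N7, N9, C6, N3, N4 as drawn. Its two carbon atoms lie opposite each other, and each has two ring nitrogen atoms as neighbours. C11 bears a para-bromophenyl group and C6 bears a hydrogen. The alkyne is propyne: C1 carries the methyl group and C5 the terminal hydrogen.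

Which end of the alkyne meets which ring carbon? C5, the end with the hydrogen, bonds to C11, the ring carbon with the aryl group. C1, the end with the methyl group, bonds to C6, the ring carbon with the hydrogen.

Which bonds of the two molecules are redrawn? C11-N4, C11-N7, N3-C6 and N9-C6 each drops to a single bond. N4-N3 and N7-N9 each rises to a double bond. C5-C1, a triple bond in the alkyne, is a double bond in the product.

What is new in the product? It is a bicyclic cage with C11 and C6 as bridgeheads, linked by three bridges of two atoms each: C5-C1, N7-N9 and N4-N3. C11 now bears the aryl group, C5, N7 and N4, and C6 bears its hydrogen, C1, N9 and N3.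

Electronic energies in the gas phase, barriers from the separated molecules; both levels on geometries from B3LYP-D3(BJ)/def2-SVP. From B3LYP/def2-SVP to B3LYP-D3(BJ)/def2-SVP this step's barrier goes from 23.2 kcal/mol to 14.7 kcal/mol: by -8.5 kcal/mol. The median move among 182 steps of its class computed alike is -9.1 kcal/mol; eight of ten are found in the span from -10.9 kcal/mol to -7.2 kcal/mol: this step lies inside that span. What carries over to a next step computed alike is the barrier at B3LYP/def2-SVP plus the class's median, with an allowance of 1.9 kcal/mol, as an estimate of the barrier at B3LYP-D3(BJ)/def2-SVP: eight of ten or more of the steps counted came within the allowance. The bare distance between this step's two barriers is 8.5 kcal/mol; the sum with the median is 14.1 kcal/mol, 0.6 kcal/mol the distance left: within the allowance. This step is itself among the 182 steps counted.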